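In `N#CC[C:9]#[N+:2][S-:8].C1C[C:6](=[O:4])CCO1>>N#CC[C:9]1=[N:2][S:8][O:4][C:6]12CCOCC2`, a cyanomethyl group sits on C9, the carbon of the nitrile sulfide, and two ring methylene groups flank C6, the carbonyl carbon of the ketone. As drawn, from left to right, this step is a 1,3-dipolar cycloaddition of a nitrile sulfide to a carbonyl group. This way round is one of two ways in which these two partners could add; calculation alone does not settle which way such partners take in an experiment. The molecule `N#CC[C:9]#[N+:2][S-:8]` is a chain of C9, N2 and S8, drawn with a triple bond between C9 and N2, a formal positive charge on N2 and a formal negative charge on S8. Its methylene carbon links C9 to a cyano group. The molecule `[O:4]=[C:6]1CCOCC1` is a six-membered ring of five carbons and one oxygen. That ring oxygen lies across the ring from C6, with two methylene groups on each side, and O4 is the carbonyl oxygen on C6. The right-hand side holds one molecule, `N#CC[C:9]1=[N:2][S:8][O:4][C:6]12CCOCC2`, drawn with no formal charges. Two bonds are new: C9-C6 forms between the two carbons, and S8-O4 forms between sulfur and oxygen. C6-O4 drops to a single bond. C9-N2, drawn triple on the left, is drawn double on the right. The new ring contains C9, N2, S8, O4 and C6, and it shares C6 alone with the ring of the ketone, which makes the product a spiro compound. Both levels are run on one set of geometries, from B3LYP-D3(BJ)/def2-SVP; reaction energies are differences between the separate, relaxed molecules of the two sides; electronic energies in the gas phase are used throughout. At B3LYP-D3(BJ)/def2-SVP this step's reaction energy is -20.3 kcal/mol; at B3LYP-D3(BJ)/def2-TZVP it is -20.5 kcal/mol: a shift of -0.2 kcal/mol. In this class, with 63 steps counted, the median shift is +2.9 kcal/mol, with eight of ten between +2.2 kcal/mol and +3.5 kcal/mol; this step is not among those counted; it lies under that span. With a further step of this class in hand, add 2.9 kcal/mol to its reaction energy at B3LYP-D3(BJ)/def2-SVP to estimate the one at B3LYP-D3(BJ)/def2-TZVP, allowing 0.7 kcal/mol (how far the span above reaches from its median); what the margin covers is the shift's spread among the counted steps, not the error of either level. Worked on this step, -20.3 kcal/mol plus 2.9 kcal/mol makes -17.4 kcal/mol; the value computed at B3LYP-D3(BJ)/def2-TZVP is -20.5 kcal/mol, 3.1 kcal/mol away, outside the margin. For steps of this kind the more reliable ωB97M-V/def2-TZVP puts the reaction energy about 11 kcal/mol lower than B3LYP-D3(BJ)/def2-TZVP does, which would make it about -32 kcal/mol for this step.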